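A: Every bond stays in place across the step, and start and end carry the same drawing. Here are our two cases: `c1cc[c:7](-[c:3]2[cH:4]c(-c3c(OC)c4c(cc3)occ4)[n:10][n:1]2-[c:8]2[c:5]([CH3:9])ccc[cH:2]2)[cH:11]c1`, molecule A, and `c1cn[cH:13][c:14](-[c:17]2[n:12]cnc3n(CCN4CCCCC4)nc[c:18]23)[c:16]1[CH3:15]`, molecule B.

B: The neural network potential OrbMol v2 provided both energies and geometries. In molecule A the moving bond, N1-C8, joins a pyrazole nitrogen to a benzene carbon. In molecule B, C14-C17 joins a pyridine carbon to a pyrimidine carbon, and that pyrimidine shares an edge with a pyrazole ring.

A: In each the step is a turn around the bond between two aromatic rings, through the flat form. What flanks the bond in molecule A?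

B: Around N1-C8 of molecule A, C3 bears an aryl ring, N10 is bare, C5 bears a methyl group and C2 bears a hydrogen.

A: And in molecule B?

B: Next to the axis of molecule B, C13 bears a hydrogen, C16 bears a methyl group, N12 is bare and C18 belongs to a fused ring. Alike at both axes are a carbon carrying a methyl group and a bare ring nitrogen on the opposite ring. They differ in the axis atoms, nitrogen and carbon in one drawing, carbon and carbon in the other, and in the remaining flank, a phenyl ring on C3 against a ring fusion at C18.

A: Let us take the energies now.

B: Energies are gas-phase electronic energy, counted from the starting minimum.

A: The first step passes over a barrier of 9.4 kcal/mol for molecule A.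

B: One starting conformer of each molecule was followed.

A: The end minus the start of molecule A comes to 0.0 kcal/mol, and the two count as level. What happens at the top?

B: At the top C3 of molecule A faces C2 and N10 faces C5. The twist of one ring against the other of molecule A is about 60° at the outset, 1° at the top and about 60° at the finish. The torsion angle C3-N1-C8-C5 of molecule A is -179° at the top.

A: And the contacts there?

B: On the edge where C3 of molecule A faces C2, the closest contact at the top is C7···H2 at 2.21 Å. Where N10 of molecule A passes C5, the nearest approach is N10···H9 at 2.48 Å. A turn about C3-C7 of molecule A comes with the motion.

A: The second step crosses a saddle point 3.9 kcal/mol above the start for molecule B. In the flat form of molecule B C16 lines up with N12, and C13 with C18. The twist about C14-C17 of molecule B reads 0° at the top, against about 45° at the outset and about 45° at the finish.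

B: At the top, where C16 of molecule B meets N12, H15···N12 is down to 2.53 Å. The end of molecule B lies at 0.0 kcal/mol against the start, which counts as level.

A: Each molecule has a single located transition state here, and others may exist. Both profiles come from the same calculation.

B: The potential was built to copy ωB97M-V in def2-TZVPD. Look also at the outer groups: molecule A has a benzofuran with a methoxy group on its pyrazole, and molecule B has a piperidine ring on an ethylene chain at a pyrazole nitrogen.

A: These molecules differ in more than the groups beside the axis. Set the two tops side by side, then.

B: The barrier of molecule A is 5.5 kcal/mol higher than that of molecule B.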